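`COC[C:2]#[N+:7][N-:3][CH:5]=[CH2:8]`

How close must C2 and C8 come before the path crests, and how high does that point lie? The step is drawn as `COC[C:2]#[N+:7][N-:3][CH:5]=[CH2:8]>>COC[C:2]1=[N:7][N:3]=[CH:5][CH2:8]1`. The step drawn here, read from left to right, is a 1,5-electrocyclisation of an N-vinyl nitrile imine.

In the reactant, C2 bears a methoxymethyl group, N7 carries the formal positive charge and N3 the formal negative charge. C5 and C8 make up the vinyl group on N3, with C8 as its methylene end. One bond forms, C2-C8, and it closes a five-membered ring of C2, N7, N3, C5 and C8. In the same step, C5-C8 drops to a single bond and N3-C5 rises to a double bond. C2-N7 is drawn triple on the left and double on the right.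

What separates the two carbons at the crest? The optimised saddle point has a single imaginary frequency of 457i cm-1, and its ring bond shows a C2-C8 distance of 2.37 Å at the transition state, set against a C2-C8 distance of 1.50 Å at the product end of the path.

The bond orders are of Wiberg's kind, in the IAO basis and the charges are IAO charges, at B3LYP-D3(BJ)/def2-SVP. How much of the new bond exists at that point? C2-C8 stands at 25% of its change in bond order at the transition state, with C2-C8 with a bond order of 0.32. And the bonds around the ring? They stand at C5-C8 with a bond order of 1.58, N3-C5 with a bond order of 1.34 and C2-N7 with a bond order of 2.01. This is an early transition state, and the path runs in one stage.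

Does charge gather on either carbon as they approach? The calculation has C2 with a charge of -0.05 e at the reactant end of the path and C2 with a charge of 0.03 e at the transition state. The methylene end shows C8 with a charge of -0.35 e at the reactant end of the path and C8 with a charge of -0.37 e at the transition state.

How high, then, is the crest? Barriers are counted from the reactant at its lowest located minimum; unless something else is named they are given in electronic energy, in the gas phase, at ωB97M-V/def2-TZVP//B3LYP-D3(BJ)/def2-SVP. The calculation gives a barrier in electronic energy above the reactant at its lowest located minimum at ωB97M-V/def2-TZVP//B3LYP-D3(BJ)/def2-SVP in the gas phase that comes to 13.3 kcal/mol. Does a polar continuum alter the picture? Going from the gas phase to the SMD (solvation model based on density) continuum model of acetonitrile at B3LYP-D3(BJ)/def2-SVP, in electronic energy, moves the barrier, counted from the reactant at its lowest located minimum, by 0.8 kcal/mol, which counts as about the same. Where does the step end? It closes with a -49.3 kcal/mol reaction energy in electronic energy between the separate, relaxed molecules of the two sides at ωB97M-V/def2-TZVP//B3LYP-D3(BJ)/def2-SVP in the gas phase.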